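Which bonds have to be made and broken in `C1CC1[N+:7](=[CH2:6])[O-:4].O=C(C(F)(F)F)[CH:5]=[CH2:3]>>O=C(C(F)(F)F)[C@@H:5]1[CH2:6][N:7](C2CC2)[O:4][CH2:3]1`, and what barrier goes with them?

The step drawn here, read from left to right, is a 1,3-dipolar cycloaddition of a nitrone to an alkene.

Two bonds have to be made, C6-C5 and O4-C3. Two bonds drop to single bonds, C6-N7 and C5-C3. No bond breaks as drawn.

Now take the molecules in turn. The nitrone has three reacting atoms in a row: C6, N7 and O4. C6 is a methylene end, joined to N7 by a double bond. N7 bears a cyclopropyl ring through one of the ring carbons and carries a formal positive charge. O4 is joined to N7 by a single bond and carries a formal negative charge.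

The alkene supplies two reacting atoms, C3 and C5, joined by a double bond. C3 is a methylene end with two hydrogens. C5 bears one hydrogen and a carbonyl carbon, and that carbonyl carbon bears the trifluoromethyl group. The labels pair the ends this way: C6 binds to C5, the carbon bearing the carbonyl group, and O4 binds to C3, the methylene end of the alkene.

The product is a five-membered ring of O4, N7, C6, C5 and C3, holding the new bonds C6-C5 and O4-C3. N7 and O4 are neutral in it, N7 keeps the cyclopropyl ring, and C5, with its hydrogen and carbonyl group, is a stereocentre drawn with one configuration.

The transition state of this step is endo, with the carbonyl group s-cis to the C5-C3 double bond, and at the saddle point the reacting atoms form a ring of five atoms.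

Barriers from the complex of the two partners, in electronic energy, in the gas phase, on geometries optimised at B3LYP-D3(BJ)/def2-SVP. At B3LYP-D3(BJ)/def2-SVP the saddle point lies 1.6 kcal/mol below the separated molecules and above the complex to which they first bind, 10.6 kcal/mol below them: the barriers here count from that complex. The depth of the complex is no sharp number here: in a double-zeta basis close partners borrow each other's basis functions, and that lowers both the complex and the transition state by a few kcal/mol against the separated molecules.

This step's barrier is 9.0 kcal/mol at B3LYP-D3(BJ)/def2-SVP and 10.9 kcal/mol at B3LYP-D3(BJ)/def2-TZVP: it moves by +1.9 kcal/mol. Of its class 386 steps are computed alike: for them that move has a median of +2.5 kcal/mol, and eight of ten lie between +1.7 kcal/mol and +3.1 kcal/mol: this step lies inside that span. In eight of ten or more of these steps the class's median, added to the barrier at B3LYP-D3(BJ)/def2-SVP, gave the barrier at B3LYP-D3(BJ)/def2-TZVP to within 0.8 kcal/mol: on a next step of the class computed alike allow for that much. For this step too the sum came within the allowance: 11.5 kcal/mol, 0.6 kcal/mol from its barrier at B3LYP-D3(BJ)/def2-TZVP; without the median added the miss is 1.9 kcal/mol; this step is one of the 386 steps counted.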